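Let us stay with the drawing for a moment before any energy goes on the board. The whole step reads `C[CH:5]([CH3:8])[S@@:7](C)=[N:6]C(=O)c1ccc(F)cc1>>C[CH:5]=[CH2:8].C[S:7][NH:6]C(=O)c1ccc(F)cc1`. On the left, S7 carries a methyl group and is joined to N6 by a double bond as drawn. N6 carries a benzoyl group with fluorine at the para position of its ring. The third group on S7 is an isopropyl group: C5 is the carbon bound to sulfur, and it bears a methyl group and C8, the second methyl carbon. H8 is one of the hydrogens on C8. So a hydrogen of that methyl group and the nitrogen both belong to the same molecule, with C8, C5 and S7 lying between them.

Now we go through what the two sides demand. H8-N6 forms. H8-C8 breaks, and C5-S7 breaks. On the right, C8-C5 rises to a double bond, S7-N6 drops to a single bond, and N6 and the methyl group stay on S7 in the second product.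

As drawn, from left to right, this step is a syn elimination of a sulfilimine over five centres, the nitrogen taking the beta hydrogen, giving an alkene and a sulfenamide.

We have one saddle point for this step. It was optimised at B3LYP-D3(BJ)/def2-SVP, along with the minima on both sides, and every other level here is a single point on those geometries. How high does the saddle point stand above the reactant, and what lies between the two sides of the reaction? How far do those two numbers differ from level to level?

Here the level is B3LYP-D3(BJ)/def2-SVP in the gas phase, energies are told in electronic energy and a barrier is measured from the reactant at its lowest located minimum, save where something else is named. For this step the calculation finds a barrier that comes to 23.9 kcal/mol above the reactant at its lowest located minimum, in electronic energy at B3LYP-D3(BJ)/def2-SVP in the gas phase. Beside it stands a 1.9 kcal/mol reaction energy between the separate, relaxed molecules of the two sides, in electronic energy at B3LYP-D3(BJ)/def2-SVP in the gas phase.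

What does the first single point give? We have a barrier that comes to 25.7 kcal/mol above the reactant at its lowest located minimum, in electronic energy at PBE0-D3(BJ)/def2-SVP//B3LYP-D3(BJ)/def2-SVP in the gas phase. For the two sides we write down a 6.0 kcal/mol reaction energy between the separate, relaxed molecules of the two sides, in electronic energy at PBE0-D3(BJ)/def2-SVP//B3LYP-D3(BJ)/def2-SVP in the gas phase. And the shift in the barrier? Set against B3LYP-D3(BJ)/def2-SVP, PBE0-D3(BJ)/def2-SVP//B3LYP-D3(BJ)/def2-SVP raises the barrier, counted from the reactant at its lowest located minimum, by 1.8 kcal/mol; both barriers are in electronic energy in the gas phase.

With the same functional and a new basis set we have a barrier that comes to 30.4 kcal/mol above the reactant at its lowest located minimum, in electronic energy at PBE0-D3(BJ)/def2-TZVP//B3LYP-D3(BJ)/def2-SVP in the gas phase. The two sides come with a 9.3 kcal/mol reaction energy between the separate, relaxed molecules of the two sides, in electronic energy at PBE0-D3(BJ)/def2-TZVP//B3LYP-D3(BJ)/def2-SVP in the gas phase. What is the shift this time? Set against B3LYP-D3(BJ)/def2-SVP, PBE0-D3(BJ)/def2-TZVP//B3LYP-D3(BJ)/def2-SVP raises the barrier, counted from the reactant at its lowest located minimum, by 6.5 kcal/mol; both barriers are in electronic energy in the gas phase.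

With functional and basis set both changed, the last single point gives a barrier that comes to 32.0 kcal/mol above the reactant at its lowest located minimum, in electronic energy at M06-2X/6-31G(d)//B3LYP-D3(BJ)/def2-SVP in the gas phase. For the two sides we note a 4.8 kcal/mol reaction energy between the separate, relaxed molecules of the two sides, in electronic energy at M06-2X/6-31G(d)//B3LYP-D3(BJ)/def2-SVP in the gas phase. One shift remains for the board. Set against B3LYP-D3(BJ)/def2-SVP, M06-2X/6-31G(d)//B3LYP-D3(BJ)/def2-SVP raises the barrier, counted from the reactant at its lowest located minimum, by 8.1 kcal/mol; both barriers are in electronic energy in the gas phase.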